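`O=c1o[cH:1][cH:3][cH:5][c:7]1F.C1CC1[C:6]#[CH:8]>>O=C1O[C@@H:1]2[CH:3]=[CH:5][C@@:7]1(F)[CH:8]=[C:6]2C1CC1`

`O=c1o[cH:1][cH:3][cH:5][c:7]1F.C[Si](C)(C)[C:6]#[CH:8]>>C[Si](C)(C)[C:6]1=[CH:8][C@:7]2(F)C(=O)O[C@H:1]1[CH:3]=[CH:5]2`

As drawn, from left to right, either reaction is a Diels-Alder reaction of a 2-pyrone with an alkyne.

In both the cyclopropyl member and the trimethylsilyl member, the diene partner is the same fluorinated pyrone, a six-membered ring of the carbonyl carbon, the ring oxygen and the four carbons C1, C3, C5 and C7. C1 is bonded to the ring oxygen, and C7, which carries fluorine, is bonded to the carbonyl carbon. The other partner is a terminal alkyne with the triple bond C8-C6, and C8 carries hydrogen. Two bonds form, C7-C8 and C1-C6, and no bond breaks. C5-C3 rises to a double bond, C7-C5 and C3-C1 drop to single bonds, and C8-C6 drops to a double bond. The one group that is changed sits on C6, an atom that gains a bond: C6 carries a cyclopropyl ring in the cyclopropyl member and a trimethylsilyl group, joined through silicon, in the trimethylsilyl member. Each product is a bridged bicyclic lactone with C1 and C7 as bridgeheads. Three bridges link them: the ester unit, the C5-C3 double bond and the C8-C6 double bond, which bears the changed group.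

Either member's barrier starts from the separated molecules; one set of geometries, from the gas phase, serves both media; the numbers compared are electronic energies at B3LYP-D3(BJ)/def2-SVP; which barrier is the lower is said only for gaps over 1.0 kcal/mol.

For the cyclopropyl member the barrier in the gas phase is 17.4 kcal/mol, for the trimethylsilyl member it is 14.9 kcal/mol; the gap is 2.5 kcal/mol, and the lower barrier is the trimethylsilyl member's.

The cyclopropyl member comes to a barrier of 18.4 kcal/mol in a conductor-like polarizable continuum model of toluene, the trimethylsilyl member to one of 15.7 kcal/mol; the trimethylsilyl member's is the lower by 2.7 kcal/mol.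

With the change of medium the cyclopropyl member's barrier moves by +1.0 kcal/mol and the trimethylsilyl member's by +0.8 kcal/mol; the gap between the two, counted as the trimethylsilyl member's barrier less the cyclopropyl member's, changes from -2.5 kcal/mol to -2.7 kcal/mol, by 0.2 kcal/mol.

For the 533 pairs counted in this class, which 315 reactions make up, a barrier's move has a median size of 0.7 kcal/mol, a gap's move one of 0.2 kcal/mol, and eight of ten gaps move by no more than 0.5 kcal/mol; among the 344 pairs with a called gap in the gas phase the order is the same in the conductor-like model of toluene for 320, the other way round for none and too close to call for 24; this pair is one of those counted.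

Turning to a further pair of the class, the gap in the gas phase stands for the gap in the conductor-like model of toluene, give or take 0.5 kcal/mol in eight cases of ten; against a gap's 0.2 kcal/mol, a barrier's own median move is 0.7 kcal/mol: twice as much or more; the 0.5 kcal/mol comes from the spread of the gaps' moves and says nothing of the error of the continuum model.

This pair's gap moves by 0.2 kcal/mol, within the allowance of 0.5 kcal/mol; and the order stands: the lower barrier is the trimethylsilyl member's in the gas phase and in the conductor-like model of toluene.

How often such an estimate holds was counted on some computed cases of the class; for further cases it may hold less often.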